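`CC(=O)c1ccc([C:3]2=[CH:2][CH2:9][O:8][C:5](=O)[CH2:1]2)cc1`

Two bonds have to break, C1-C5 and C9-O8, both in the six-membered ring of `CC(=O)c1ccc([C:3]2=[CH:2][CH2:9][O:8][C:5](=O)[CH2:1]2)cc1`. That ring runs from C3 through C2, C9, O8 and C5 to C1 and back to C3, with a double bond between C3 and C2 and a carbonyl group on C5. No bond forms between atoms that were apart. C1-C3 rises to a double bond, C2-C9 rises to a double bond and O8-C5 rises to a double bond, while C3-C2 drops to a single bond. The benzene ring with its acetyl group stays on C3, now a substituent of the diene `C=CC(=C)c1ccc(C(C)=O)cc1`, and C5 leaves with O8 as carbon dioxide, `O=C=O`.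

The step drawn here, read from left to right, is a retro-hetero-Diels-Alder loss of carbon dioxide from a 3,6-dihydro-2-pyranone to a diene.

What is open? How high is the barrier to this loss of carbon dioxide, and how far does that number differ from one level to the next? The saddle point and the minima on both sides were optimised at B3LYP-D3(BJ)/def2-SVP, and every other level named below is a single point on those geometries. What follows is electronic energy at B3LYP-D3(BJ)/def2-SVP in the gas phase wherever nothing else is named, with each barrier counted from the reactant at its lowest located minimum.

How far does each single point stand from the geometry's own level? Take one functional after another, and within each, one basis set after another.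

In the calculation, going from B3LYP-D3(BJ)/def2-SVP to B3LYP/6-31G(d)//B3LYP-D3(BJ)/def2-SVP, in electronic energy in the gas phase, moves the barrier, counted from the reactant at its lowest located minimum, by 0.1 kcal/mol, which counts as about the same. Next, going from B3LYP-D3(BJ)/def2-SVP to B3LYP-D3(BJ)/6-31G(d)//B3LYP-D3(BJ)/def2-SVP, in electronic energy in the gas phase, lowers the barrier, counted from the reactant at its lowest located minimum, by 1.5 kcal/mol.

A second functional comes in on two basis sets. Going from B3LYP-D3(BJ)/def2-SVP to M06-2X/6-31G(d)//B3LYP-D3(BJ)/def2-SVP, in electronic energy in the gas phase, raises the barrier, counted from the reactant at its lowest located minimum, by 8.6 kcal/mol. With the other basis set, going from B3LYP-D3(BJ)/def2-SVP to M06-2X/def2-TZVP//B3LYP-D3(BJ)/def2-SVP, in electronic energy in the gas phase, raises the barrier, counted from the reactant at its lowest located minimum, by 7.2 kcal/mol.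

A third functional closes the series. Going from B3LYP-D3(BJ)/def2-SVP to PBE0-D3(BJ)/def2-TZVP//B3LYP-D3(BJ)/def2-SVP, in electronic energy in the gas phase, raises the barrier, counted from the reactant at its lowest located minimum, by 2.9 kcal/mol.

With the shifts told, how high does the barrier stand at each level? With the saddle point and the minima on both sides kept as optimised at B3LYP-D3(BJ)/def2-SVP, the barrier in electronic energy above the reactant at its lowest located minimum in the gas phase comes to 37.1 kcal/mol at B3LYP-D3(BJ)/def2-SVP, 37.0 kcal/mol at B3LYP/6-31G(d), 35.6 kcal/mol at B3LYP-D3(BJ)/6-31G(d), 45.8 kcal/mol at M06-2X/6-31G(d), 44.3 kcal/mol at M06-2X/def2-TZVP and 40.0 kcal/mol at PBE0-D3(BJ)/def2-TZVP.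

One question remains: what separates the two sides of the step once the diene and carbon dioxide have parted? The geometry's own level stands at the head here, and the others come in the same order as before. The calculation assigns this loss of carbon dioxide a reaction energy in electronic energy between the separate, relaxed molecules of the two sides at B3LYP-D3(BJ)/def2-SVP in the gas phase that comes to 4.1 kcal/mol. Next comes a reaction energy in electronic energy between the separate, relaxed molecules of the two sides at B3LYP/6-31G(d)//B3LYP-D3(BJ)/def2-SVP in the gas phase that comes to 1.1 kcal/mol. The following single point gives a reaction energy in electronic energy between the separate, relaxed molecules of the two sides at B3LYP-D3(BJ)/6-31G(d)//B3LYP-D3(BJ)/def2-SVP in the gas phase that comes to 4.8 kcal/mol. For the second functional there is a reaction energy in electronic energy between the separate, relaxed molecules of the two sides at M06-2X/6-31G(d)//B3LYP-D3(BJ)/def2-SVP in the gas phase that comes to 8.9 kcal/mol. Its other basis set gives a reaction energy in electronic energy between the separate, relaxed molecules of the two sides at M06-2X/def2-TZVP//B3LYP-D3(BJ)/def2-SVP in the gas phase that comes to 2.9 kcal/mol. The third functional closes with a reaction energy in electronic energy between the separate, relaxed molecules of the two sides at PBE0-D3(BJ)/def2-TZVP//B3LYP-D3(BJ)/def2-SVP in the gas phase that comes to 6.3 kcal/mol.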